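`c1c(ccc(c1)Cl)S([N:6]1[CH2:4][CH2:2][N:7]([CH2:3][CH2:1]1)[C:5](NCc1occc1)=[S:8])(=O)=O`

This molecule strings its rings in a chain: a chlorophenyl ring, a sulfonyl link to N6 of a piperazine, and, from N7 of that piperazine, a thiocarbonyl carbon, C5, then an amino group and a methylene that lead to a furan ring. Have a look at the drawing: `c1c(ccc(c1)Cl)S([N:6]1[CH2:4][CH2:2][N:7]([CH2:3][CH2:1]1)[C:5](NCc1occc1)=[S:8])(=O)=O`. The part to watch is the piperazine itself, C1-C3-N7-C2-C4-N6, with both arms riding on it. What happens here is a piperazine ring moving out of its chair. Start and end share this drawing, with every bond left in place. C1 and C4 flank N6, C3 and C2 flank N7, and all of them are methylenes. The origin of both geometries and energies is OrbMol v2, a neural network potential.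

The forecaster started from the familiar saturated ring, where reaching the crest meant eclipsing several ring bonds, at a cost taken from the parent carbocycle. At N7 the forecaster saw a flat centre, its lone pair delocalised into C5-S8, and judged that rotation about N7-C5 would stay frozen while torsions around N7 became somewhat cheaper. S8 and the amino arm pressed on C3 and C2, but that strain was already present in the chair and was thought mostly to cancel. N6 looked flattened yet still somewhat pyramidal, and its arylsulfonyl group, able to adjust by easy inversion, seemed to add little penalty. The chlorophenyl and furan arms were treated as remote spectators, though folding in the gas phase might shift the energy slightly. Weighing the two flattened nitrogens against the longer-range crowding, the forecaster committed to a barrier about equal to that of the parent carbocycle or slightly below it.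

The two minima are a chair and a boat-like form. The scale is gas-phase electronic energy, from the first minimum. The calculation gives a barrier of 7.9 kcal/mol. The barrier rests on a single starting conformer. For the barrier the forecast stood at 10.5 kcal/mol, 2.6 kcal/mol too high. The potential mimics ωB97M-V in def2-TZVPD. End minus start is 0.5 kcal/mol, too little to call one the lower. The ring's puckering amplitude reads 0.55 Å at the saddle, against 0.57 Å in the chair and 0.72 Å in the boat-like form. Now turn to the end of the ring that holds the sulfonyl group. At the saddle point the sum of the three bond angles at N6 comes to 356°; it is about 345° in the chair and about 355° in the boat-like form. Then follow the thiocarbonyl group at the opposite end. The twist about N7-C5 (zero when flat) measures about 35° in the transition state. The opposite chair lies beyond this step and was left out.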